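What can be read off the drawing before any number is asked for? The reactant `[H]/N=[C:3](\[NH:5][CH:1]=O)[CH3:6]` has an amidine carbon, C3, that bears the methyl carbon C6, an imine nitrogen and the nitrogen N5. N5 carries a hydrogen and the formyl carbon C1, which holds its own hydrogen and a doubly bonded oxygen. The products are `O=[CH:1][CH3:6]` and `N=[C:3]=[NH:5]`.

Which bonds must change? C6-C1 forms, so the methyl group is attached to the formyl carbon in the product. C6-C3 breaks and N5-C1 breaks. N5-C3 is drawn single in the reactant and rises to a double bond in the product. The four reacting atoms C6, C3, N5 and C1 make up a ring of four at the transition state.

What would one guess from this alone? The forecaster reasoned that a four-membered arrangement is awkward for a methyl group that has to bridge two carbons. It thought alkyl groups poor migrators, and it thought that the bond from the formyl carbon to nitrogen is strengthened by conjugation with the carbonyl group. The forecaster concluded that the barrier should be very high. A bridging tetrahedral methyl group was expected to keep its partial bonds long, so the forming bond should be long at the saddle point. The forecaster argued that the nitrogen lone pair and the developing carbonyl character at the formyl carbon would assist the cleavage at nitrogen. It expected that bond to be stretched well beyond its reactant length, and it expected it to be further along than the forming carbon-carbon bond.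

How long are the three bonds in the four-membered ring? The calculation gives lengths of 1.93 Å for C6-C1 and 2.20 Å for C6-C3 and 1.58 Å for N5-C1 at the transition state. On the forming bond: the forecast of 2.15 Å for C6-C1 came out 0.22 Å too long. On the bond to nitrogen: the forecast of 1.85 Å for N5-C1 came out 0.27 Å too long.

A length alone does not say how far a bond has changed, so a second measure is needed: by bond order is meant the Wiberg bond order in the IAO basis, by charge the IAO charge, at B3LYP-D3(BJ)/def2-SVP on the data set's geometries. On each of the three bonds in turn: C6-C3 has made 74% of its change in bond order at the transition state, C6-C1 has made 52% of its change in bond order, and N5-C1 has made 39% of its change in bond order. Of the two breaking bonds, at the transition state, N5-C1 is less advanced than C6-C3. What of N5-C3, which closes the ring? The calculation gives a bond order of 1.43 for N5-C3 at the transition state. On the forming bond against the bond to nitrogen: the blind forecast that N5-C1 would be further along than C6-C1 at the transition state has the numbers leaning against it: they put C6-C1 ahead, though not by enough on every measure for a firm call. As to where the saddle point stands between the two sides, on average the three forming and breaking bonds stand at 55% of their change in bond order at the transition state, and the saddle point is central.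

Where does the charge sit in the ring? The calculation finds C6 with a charge of -0.55 e at the transition state and C3 with a charge of 0.39 e.

Only now does the question of height make sense, and it needs a convention: energies are given in electronic energy at B3LYP-D3/TZVP in the gas phase, unless something else is named, and a barrier is counted from the reactant as the data set optimised it on its own. Bond orders and charges are ours, at B3LYP-D3(BJ)/def2-SVP on the geometries of the RGD1 data set; the energies are that set's own, at B3LYP-D3/TZVP; the set assigned the saddle point to this reaction with a trained classifier, and it reports no path followed from it at a DFT level. How high is the climb? The calculation gives a barrier of 91.9 kcal/mol in electronic energy at B3LYP-D3/TZVP in the gas phase (above the reactant as the data set optimised it on its own). On that height: the blind forecast of 68.0 kcal/mol for the barrier in electronic energy at B3LYP-D3/TZVP in the gas phase (above the reactant as the data set optimised it on its own) came out 23.9 kcal/mol too low. How do the two sides compare? The calculation gives a reaction energy in electronic energy at B3LYP-D3/TZVP in the gas phase (between the molecules of the two sides, each as the data set optimised it on its own) that comes to 28.7 kcal/mol. And for the way back from acetaldehyde and its partner, the calculation gives a reverse barrier of 63.3 kcal/mol in electronic energy at B3LYP-D3/TZVP in the gas phase (above the separate products, each as the data set optimised it on its own).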